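Let us put the step on the board and read it slowly: `Clc1cccc(-c2cn[c:9]([N:8]=[N+:2]=[N-:7])[n:1]c2)c1>>Clc1cccc(-c2cn[c:9]3[n:8][n:2][n:7][n:1]3c2)c1`. C9 sits in a six-membered ring with two nitrogens, and N1 is one of them, right beside C9. The azide group hangs on C9 through N8, with N2 in the middle and N7 at its end. As drawn, N2 carries a formal positive charge and N7 a formal negative one. The chlorophenyl group stands on the ring carbon opposite C9, with its chlorine at a meta position.

On the right, N1-N7 is a new bond, so a ring closes. That five-membered ring holds C9, N8, N2, N7 and N1, and it shares C9 and N1 with the six-membered ring. The step drawn here, read from left to right, is an azide-tetrazole ring closure.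

The saddle point and the minima on both sides were optimised at B3LYP-D3(BJ)/def2-SVP, and every other level here is a single point on those structures. How high is the barrier at that level? What do the other levels give, and how far does each stand from it? Energies are given in electronic energy at B3LYP-D3(BJ)/def2-SVP in the gas phase, unless something else is named, and a barrier is counted from the reactant at its lowest located minimum.

The calculation finds a barrier in electronic energy above the reactant at its lowest located minimum at B3LYP-D3(BJ)/def2-SVP in the gas phase that comes to 25.0 kcal/mol. Between the two sides, we have a 6.5 kcal/mol reaction energy in electronic energy between the separate, relaxed molecules of the two sides at B3LYP-D3(BJ)/def2-SVP in the gas phase.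

Now we keep the functional and take up the other basis set. This single point gives a barrier in electronic energy above the reactant at its lowest located minimum at B3LYP-D3(BJ)/6-31G(d)//B3LYP-D3(BJ)/def2-SVP in the gas phase that comes to 22.1 kcal/mol. For the two sides, we write down a 3.3 kcal/mol reaction energy in electronic energy between the separate, relaxed molecules of the two sides at B3LYP-D3(BJ)/6-31G(d)//B3LYP-D3(BJ)/def2-SVP in the gas phase. In electronic energy in the gas phase, the change from B3LYP-D3(BJ)/def2-SVP to B3LYP-D3(BJ)/6-31G(d)//B3LYP-D3(BJ)/def2-SVP lowers the barrier, counted from the reactant at its lowest located minimum, by 2.9 kcal/mol.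

The next level keeps that basis set and leaves off the dispersion term. Here the step has a barrier in electronic energy above the reactant at its lowest located minimum at B3LYP/6-31G(d)//B3LYP-D3(BJ)/def2-SVP in the gas phase that comes to 22.7 kcal/mol. Beside it goes a 4.1 kcal/mol reaction energy in electronic energy between the separate, relaxed molecules of the two sides at B3LYP/6-31G(d)//B3LYP-D3(BJ)/def2-SVP in the gas phase. In electronic energy in the gas phase, the change from B3LYP-D3(BJ)/def2-SVP to B3LYP/6-31G(d)//B3LYP-D3(BJ)/def2-SVP lowers the barrier, counted from the reactant at its lowest located minimum, by 2.3 kcal/mol.

We return to the basis set of the geometry's level and turn to another functional. The step now carries a barrier in electronic energy above the reactant at its lowest located minimum at PBE0-D3(BJ)/def2-SVP//B3LYP-D3(BJ)/def2-SVP in the gas phase that comes to 25.2 kcal/mol. Next to that we note a 2.5 kcal/mol reaction energy in electronic energy between the separate, relaxed molecules of the two sides at PBE0-D3(BJ)/def2-SVP//B3LYP-D3(BJ)/def2-SVP in the gas phase. In electronic energy in the gas phase, the change from B3LYP-D3(BJ)/def2-SVP to PBE0-D3(BJ)/def2-SVP//B3LYP-D3(BJ)/def2-SVP moves the barrier, counted from the reactant at its lowest located minimum, by 0.2 kcal/mol, which counts as about the same.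

A third functional goes on that same basis set. This single point yields a barrier in electronic energy above the reactant at its lowest located minimum at ωB97X-D/def2-SVP//B3LYP-D3(BJ)/def2-SVP in the gas phase that comes to 26.3 kcal/mol. The two sides come with a 2.8 kcal/mol reaction energy in electronic energy between the separate, relaxed molecules of the two sides at ωB97X-D/def2-SVP//B3LYP-D3(BJ)/def2-SVP in the gas phase. In electronic energy in the gas phase, the change from B3LYP-D3(BJ)/def2-SVP to ωB97X-D/def2-SVP//B3LYP-D3(BJ)/def2-SVP raises the barrier, counted from the reactant at its lowest located minimum, by 1.3 kcal/mol.

One level remains on the board, and it differs in both functional and basis set. The saddle point there has a barrier in electronic energy above the reactant at its lowest located minimum at ωB97M-V/def2-TZVP//B3LYP-D3(BJ)/def2-SVP in the gas phase that comes to 24.2 kcal/mol. We close the column with a 1.2 kcal/mol reaction energy in electronic energy between the separate, relaxed molecules of the two sides at ωB97M-V/def2-TZVP//B3LYP-D3(BJ)/def2-SVP in the gas phase. In electronic energy in the gas phase, the change from B3LYP-D3(BJ)/def2-SVP to ωB97M-V/def2-TZVP//B3LYP-D3(BJ)/def2-SVP moves the barrier, counted from the reactant at its lowest located minimum, by 0.8 kcal/mol, which counts as about the same.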